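Which bonds have to be made and broken in `CC[C-:1]([N+:5]#[C:9]C)[CH:4]=[C:2](C)[CH3:3]>>CC[C:1](/[N:5]=[CH:9]/C)=[CH:4]/[C:2](C)=[CH2:3]`? H3-C9 has to form and H3-C3 has to break. The step drawn here, read from left to right, is a [1,6] shift of hydrogen from a methyl group, cis to the dipole on the far carbon of the vinyl group, to the nitrile carbon of a C-vinyl nitrile ylide, giving a 2-azatriene. What does the reactant look like? Its heavy-atom chain runs from C9 through N5, C1 and C4 to C2, and ends at C3. C9 bears a methyl group and is triply bonded to N5, which carries the formal positive charge. C1 carries the formal negative charge and an ethyl group. C4 bears one hydrogen and is doubly bonded to C2. C2 holds two methyl groups, and the carbon of one of them is C3, with H3 on it. What is new in the neutral product? C3-C2 rises to a double bond, which gives a methylene end at C3; C4-C1 rises to a double bond, and C2-C4 drops to a single bond. C9 now bears the former H3 beside its methyl group, and a double bond links it to N5. Counted from the reactant at its lowest located minimum: electronic energies, gas phase, geometries from B3LYP-D3(BJ)/def2-SVP throughout. This step's barrier is 15.2 kcal/mol at M06-2X/def2-TZVP and 14.4 kcal/mol at ωB97M-V/def2-TZVP: it moves by -0.8 kcal/mol. In its class 166 steps are computed alike, median move -1.0 kcal/mol; between -1.5 kcal/mol and -0.7 kcal/mol fall eight of ten moves: this step lies inside that span. The ωB97M-V/def2-TZVP barrier of a next step computed alike is estimated from its M06-2X/def2-TZVP barrier by adding the class's median, and 0.5 kcal/mol is the allowance: eight of ten or more of the counted steps lay inside. Left as they are, this step's two barriers are 0.8 kcal/mol apart; the sum with the median is 14.2 kcal/mol, 0.2 kcal/mol the distance left: within the allowance. This step belongs to the 166 steps counted.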